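`C/[CH:9]=[CH:7]/CC#N.N#Cc1cccc([C:6](=[O:1])[O:5][OH:2])c1>>C[C@@H:9]1[C@@H:7](CC#N)[O:2]1.N#Cc1cccc([C:6]([OH:1])=[O:5])c1`

`C/[CH:9]=[CH:7]/OC(F)(F)F.N#Cc1cccc([C:6](=[O:1])[O:5][OH:2])c1>>C[C@H:9]1[C@H:7](OC(F)(F)F)[O:2]1.N#Cc1cccc([C:6]([OH:1])=[O:5])c1`

One class holds both reactions shown: taken from left to right as drawn, either one is an epoxidation of an alkene by a peracid (the Prilezhaev reaction).

The single change between the two reactions is the group on C7: a cyanomethyl group in the cyanomethyl member, a trifluoromethoxy group in the trifluoromethoxy member. On the left-hand side of each reaction stand two molecules. One is an alkene with its double bond between C9 and C7, C9 carrying a methyl group and C7 the varied group. The other is the peracid, the same in both members: a benzene ring with a cyano group and, in the meta position, the chain in which C6 bears O1 as a carbonyl oxygen and also O5, O5 is bonded to O2, and O2 carries H2. On the right-hand side stand again two molecules: an epoxide, whose three-membered ring is made of C9, C7 and O2, and a carboxylic acid, in which C6 bears O5 and O1 and the former H2 sits on O1. The bonds that change are the same in both members. C9-O2, C7-O2 and H2-O1 are new on the right; O2-H2 and O2-O5 are gone. C9-C7 drops to a single bond, C6-O1 drops to a single bond, and O5-C6 rises to a double bond. The varied group stands directly on C7, an atom whose bonds change, on both sides of each reaction. The cyanomethyl member joins it to C7 through a methylene carbon, the trifluoromethoxy member through an oxygen atom.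

Lower means more negative or less positive, and a lower member is named only where the two differ by more than 1.0 kcal/mol; the reaction energies compared are electronic ones, for the gas phase; a reaction energy is, for both members, the difference between the separate, relaxed molecules of the two sides, left-hand side subtracted from right-hand side; the same structures, those optimised at B3LYP-D3(BJ)/def2-SVP, are used at both levels.

At B3LYP-D3(BJ)/def2-SVP the reaction energy of the cyanomethyl member is -51.3 kcal/mol and that of the trifluoromethoxy member -53.4 kcal/mol; the difference comes to 2.1 kcal/mol, and the lower value belongs to the trifluoromethoxy member.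

For the reaction energy at ωB97M-V/def2-TZVP the calculation returns -52.8 kcal/mol for the cyanomethyl member and -55.5 kcal/mol for the trifluoromethoxy member: the trifluoromethoxy member is lower in reaction energy by 2.7 kcal/mol.

The trifluoromethoxy member's reaction energy less the cyanomethyl member's equals the energy of an exchange on paper, in which the trifluoromethoxy member's reaction runs forwards and the cyanomethyl member's backwards.

The cyanomethyl member's reaction energy shifts by -1.5 kcal/mol between B3LYP-D3(BJ)/def2-SVP and ωB97M-V/def2-TZVP; the trifluoromethoxy member's shifts by -2.1 kcal/mol; the difference between the two changes by 0.6 kcal/mol, from -2.1 kcal/mol to -2.7 kcal/mol.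

Within the class (570 counted pairs from 412 reactions), signs aside, the median is 1.8 kcal/mol for a reaction energy's shift and 0.2 kcal/mol for a difference's change, and 0.5 kcal/mol bounds the change in eight pairs out of ten; for the 314 pairs that can be ranked at B3LYP-D3(BJ)/def2-SVP, the ranking at ωB97M-V/def2-TZVP is the same in 289, reversed in none and too close to call in 25; that count includes this pair.

In the case of one more pair from this class, take the difference as it stands at B3LYP-D3(BJ)/def2-SVP and use that value at ωB97M-V/def2-TZVP: eight pairs out of ten stay within 0.5 kcal/mol; in 289 of the 314 ranked pairs the lower member stays the same; single reaction energies are shifted at least twice as much, 1.8 kcal/mol against 0.2 kcal/mol in the median; what is measured is the change of level, not the error of either level.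

This pair: a change of 0.6 kcal/mol in the difference, outside the 0.5 kcal/mol that covers eight pairs in ten; at B3LYP-D3(BJ)/def2-SVP as at ωB97M-V/def2-TZVP, the lower reaction energy belongs to the trifluoromethoxy member.

How often such an estimate holds was counted on some computed cases of the class; for further cases it may hold less often.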